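How close can someone get to the barrier and the transition state of this ring closure from the structures alone?

Let us begin with what the forecaster could see, and what not. It had the structures, the bonds that change, the level, the medium and the question, and it had no number of the calculation at all. Here is the reaction it looked at: `c1cc([C:6](COC/[CH:2]=[CH:7]/[CH:8]=[CH2:9])=[CH2:1])ccn1>>c1cc([C@@:6]23COC[C@@H:2]2[CH:7]=[CH:8][CH2:9][CH2:1]3)ccn1`. As drawn, from left to right, this step is an intramolecular Diels-Alder reaction.

Read the reactant slowly. C6 carries a pyridine ring, attached through the carbon opposite the nitrogen, and C6 is doubly bonded to the terminal C1. A methylene, an oxygen and a methylene link C6 to C2. C2 belongs to a chain of alternating double and single bonds running through C7 and C8 to C9. In the drawing, C9-C1 forms and C2-C6 forms. C1-C6 drops to a single bond, C7-C2 drops to a single bond, C9-C8 drops to a single bond, and C8-C7 gains double-bond character. The product holds a six-membered carbocycle fused to a five-membered ring that contains the oxygen.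

From the structures one would expect the pyridine ring to act as an electron-poor group conjugated with the alkene at C6. The forecaster reasoned that charge and radical character would be best stabilised on C6. It expected C9-C1 at the unsubstituted terminus to form ahead of C2-C6. C6 would also become a quaternary carbon, and the forecaster thought that C2 would approach it reluctantly. The forecaster expected C9-C1 to be clearly the shorter forming bond and C2-C6 to stay considerably longer. For the barrier, the tether should lower the entropic cost and the pyridyl group should activate the alkene. Creating a quaternary centre should push the barrier up. The forecaster judged the barrier from that balance. The forecaster pictured one bond running well ahead of the other, and it concluded that the transition state would be central.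

Now look at the saddle point itself. The optimised structure has a C9-C1 distance of 2.13 Å at the transition state. The forecast of 2.15 Å for C9-C1 was 0.02 Å too long, which counts as a hit. Its partner comes in with a C2-C6 distance of 2.43 Å. The forecast of 2.48 Å for C2-C6 was 0.05 Å too long, which counts as a hit. For scale, the same two atom pairs come to a C9-C1 distance of 1.53 Å at the product end of the path and a C2-C6 distance of 1.57 Å.

The bond orders are of Wiberg's kind, in the IAO basis and the charges are IAO charges, at B3LYP-D3(BJ)/def2-SVP. How far have the bonds come at the saddle point? The two new bonds show C9-C1 with a bond order of 0.44 at the transition state and C2-C6 with a bond order of 0.24. Along the chain from C2 to C9 the calculation finds C7-C2 with a bond order of 1.54, C8-C7 with a bond order of 1.37 and C9-C8 with a bond order of 1.46. The remaining reacting bond stands as C1-C6 with a bond order of 1.44. Put as progress, C9-C1 has covered 44% of the way to its product bond order, and C2-C6 has covered 25% of the way to its product bond order. On average the two forming bonds stand at 34% of their change in bond order. The blind forecast that the transition state would be central does not hold: the transition state is early. The path runs in one stage.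

That leaves the energies. What follows is free energy (harmonic, 1 M) at PBE0-D3(BJ)/def2-TZVP on geometries from B3LYP-D3(BJ)/def2-SVP in the gas phase wherever nothing else is named, with each barrier counted from the minimum at the reactant end of the path. Over the whole step the computed profile has a reaction energy in free energy (harmonic, 1 M) between the minima at the two ends of the path at PBE0-D3(BJ)/def2-TZVP//B3LYP-D3(BJ)/def2-SVP in the gas phase that comes to -34.3 kcal/mol. And how high is the climb to the saddle point? The barrier in free energy (harmonic, 1 M) above the minimum at the reactant end of the path in the gas phase, always with the saddle point and the minima on both sides as optimised at B3LYP-D3(BJ)/def2-SVP, comes to 20.9 kcal/mol at B3LYP-D3(BJ)/def2-SVP, 22.8 kcal/mol at B3LYP-D3(BJ)/def2-TZVP, 22.9 kcal/mol at M06-2X/6-31G(d), 25.4 kcal/mol at ωB97X-D/def2-SVP and 19.3 kcal/mol at PBE0-D3(BJ)/def2-TZVP. The blind forecast of 27.0 kcal/mol for the barrier in free energy (harmonic, 1 M) above the minimum at the reactant end of the path at PBE0-D3(BJ)/def2-TZVP//B3LYP-D3(BJ)/def2-SVP in the gas phase was 7.7 kcal/mol too high.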